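Start with the groups at the reacting atoms, as drawn in `COc1ccc(/[CH:1]=[CH:5]/[CH2:3][N:7]=[N+:6]=[N-:9])cc1>>COc1ccc([C@H:1]([CH:5]=[CH2:3])[N:9]=[N+:6]=[N-:7])cc1`. The step drawn here, read from left to right, is a [3,3]-sigmatropic shift of an allylic azide (Winstein rearrangement). The reactant carries a benzene ring at one end of a three-carbon chain and the azide group at the other. C1 is a CH carbon joined directly to that ring, and the ring has a methoxy group at the para position to the chain. C1 is double-bonded to C5, a second CH carbon, and the double bond is drawn trans, with the ring on C1 and C3 on C5 across from each other. C3 is a methylene carbon, and it holds the azide through N7. The azide is a chain of three nitrogens, N7, N6 and N9, with a formal plus charge on N6 and a formal minus charge on N9. Six atoms take part: C1, C5 and C3 of the carbon chain, and N7, N6 and N9 of the azide. The new bond N9-C1 forms, and N7-C3 breaks. C3-C5 rises to a double bond, and C5-C1 drops to a single bond. N7-N6 and N6-N9 are drawn as double bonds on both sides of the arrow, and the formal minus charge stands on N7 in the product. C1 now bears the azide through N9, along with its hydrogen, the aromatic ring and C5. Those are four different groups, so C1 is a stereocentre, drawn with one configuration. C3 is now the methylene end of a vinyl group on C1. The geometries come from B3LYP-D3(BJ)/def2-SVP; the barriers, electronic energies in the gas phase, count from the reactant at its lowest located minimum. At B3LYP-D3(BJ)/def2-SVP this step's barrier is 24.6 kcal/mol, at B3LYP-D3(BJ)/def2-TZVP 21.8 kcal/mol: a move by -2.8 kcal/mol. Of its class 46 steps are computed alike: for them that move has a median of -2.2 kcal/mol, and eight of ten lie between -2.6 kcal/mol and -1.6 kcal/mol: this step lies under the lower end of that span. Add the class's median to a barrier at B3LYP-D3(BJ)/def2-SVP: in eight of ten or more of these steps the sum lay within 0.6 kcal/mol of the barrier at B3LYP-D3(BJ)/def2-TZVP; on a next step of the class allow for as much. For this step too the sum came within the allowance: 22.4 kcal/mol, 0.6 kcal/mol from its barrier at B3LYP-D3(BJ)/def2-TZVP; that allowance is the span's longer side: a step can lie beyond the nearer end of the span and within the allowance; with nothing added the two barriers lie 2.8 kcal/mol apart; this step is itself among the 46 steps counted.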